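How high is the barrier for this step, and what does its transition state look like?

Begin with what the forecaster could see, and what not. It could see the structures and the bonds that change, and it could see no number of the calculation. You have the same starting point, so let us look at the drawing first. The reaction as drawn is `C=[CH:6][CH:3]=[C:9]=N>>[H]/N=[CH:9]/[CH:3]=[C:6]=C`.

Read the reactant along the chain: a terminal methylene, then C6 carrying H6, then C3, then C9, with the nitrogen on C9. In the product, the former H6 stands on C9, and C6 lies between C3 and the methylene carbon with a double bond on each side. C9-H6 forms and C6-H6 breaks. C3-C6 rises to a double bond, and C3-C9 drops to a single bond. The reacting atoms H6, C6, C3 and C9 form a ring of four atoms at the transition state.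

Now follow the forecaster's thinking. The forecaster reasoned that orbital symmetry would work against a shift through such a ring. It expected both partial bonds to be stretched, with little help for the moving hydrogen from the pi system. The forecaster argued that C9 would accept the hydrogen reasonably well, and it reasoned that C6 could tolerate the change toward allene geometry. Those points would ease the cost a little, in the forecaster's view. The forecaster judged the step to be close to thermoneutral. It concluded that the transition state should lie near the midpoint of the transfer. It expected C6-H6 and C9-H6 to be of nearly equal length, with H6 slightly closer to C6.

Now we can turn to the calculation, and to the height of the climb. Barriers are counted from the minimum at the reactant end of the path; unless something else is named they are given in electronic energy, in the gas phase, at ωB97M-V/def2-TZVP//B3LYP-D3(BJ)/def2-SVP. For this step, the barrier in electronic energy above the minimum at the reactant end of the path in the gas phase, always with the saddle point and the minima on both sides as optimised at B3LYP-D3(BJ)/def2-SVP, comes to 69.5 kcal/mol at B3LYP-D3(BJ)/def2-SVP, 73.9 kcal/mol at M06-2X/def2-TZVP and 73.1 kcal/mol at ωB97M-V/def2-TZVP. The blind forecast of 74.0 kcal/mol for the barrier in electronic energy above the minimum at the reactant end of the path at ωB97M-V/def2-TZVP//B3LYP-D3(BJ)/def2-SVP in the gas phase was 0.9 kcal/mol too high, which counts as a hit. The step also comes with a 5.7 kcal/mol reaction energy in electronic energy between the minima at the two ends of the path at ωB97M-V/def2-TZVP//B3LYP-D3(BJ)/def2-SVP in the gas phase. At this level, the step is more uphill than the forecaster's guess of close to thermoneutral.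

Next, look at the geometry of the saddle point, which has a single imaginary frequency of 1643i cm-1. Along the way, along the path the bonds change in one stage. Take C6-H6: the path runs from a C6-H6 distance of 1.10 Å at the reactant end of the path to a C6-H6 distance of 1.45 Å at the transition state. The forecast of 1.43 Å for C6-H6 was 0.02 Å too short, which counts as a hit. C9-H6 is best read the other way, from a C9-H6 distance of 1.11 Å at the product end of the path back to a C9-H6 distance of 1.43 Å at the transition state. The forecast of 1.47 Å for C9-H6 was 0.04 Å too long, which counts as a hit. Side by side, C9-H6 at the transition state, 1.43 Å, and C6-H6, 1.45 Å, are about the same.

The bonding comes next, and one convention is needed for it. Bond orders are Wiberg bond orders in the IAO basis and charges are IAO charges, at B3LYP-D3(BJ)/def2-SVP. Around the hydrogen, the calculation has a C9-H6 bond order of 0.44 at the transition state and a C6-H6 bond order of 0.43. The carbon chain shows a C3-C6 bond order of 1.49 and a C3-C9 bond order of 1.33. The charges can be read atom by atom: H6 goes from a charge of 0.14 e on H6 at the reactant end of the path to a charge of 0.07 e on H6 at the transition state. C6 goes from a charge of -0.11 e on C6 at the reactant end of the path to a charge of 0.04 e on C6 at the transition state, and C9 from a charge of 0.21 e on C9 at the reactant end of the path to a charge of 0.14 e on C9 at the transition state.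

The last question is where on the path the saddle point stands. C9-H6 stands at 48% of its change in bond order, and C6-H6 stands at 54% of its change in bond order. C9-H6 makes up 48% of the stretching of the two forming and breaking bonds in the imaginary mode, and C6-H6 makes up 52% of the stretching of the two forming and breaking bonds in the imaginary mode. The two forming and breaking bonds have made 51% of their change in bond order on average at the transition state, and the computed structure has a synchronicity of 0.94 at the transition state. The blind forecast that the transition state would be central holds: the transition state is central.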